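`C[C:9](C)=[C:7]=O.C[C:4]#[CH:6]`

Which bonds have to be made and which lost among C9, C7, C4 and C6 in `C[C:9](C)=[C:7]=O.C[C:4]#[CH:6]>>C[C:9]1(C)[C:7](=O)[C:4](C)=[CH:6]1`?

As drawn, from left to right, this step is a [2+2] cycloaddition of a ketene with an alkyne to a cyclobutenone.

What stands on each side? On the left are the ketene `CC(C)=C=O` and the alkyne `C#CC`; on the right is one molecule, the cyclobutenone `CC1=CC(C)(C)C1=O`.

Which bonds are new? C9-C6 forms between the methyl-bearing end of the ketene and the terminal carbon of the alkyne, and C7-C4 forms between the central carbon of the ketene and the inner carbon of the alkyne. Two bonds form and none breaks.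

Which bonds change in kind? C9-C7 drops to a single bond from the double bond of the ketene. C4-C6, a triple bond in the alkyne, is a double bond in the product.

What sits at the reacting atoms? C9 bears two methyl groups, C7 the oxygen, C4 one methyl group and C6 one hydrogen.

Reaction energies are differences between the separate, relaxed molecules of the two sides; the two levels differ in how the energy is computed, not in the structures: the geometries are those of B3LYP-D3(BJ)/def2-SVP; the comparison is of electronic energies in the gas phase. This step's reaction energy reads -38.9 kcal/mol at M06-2X/def2-TZVP and -43.0 kcal/mol at ωB97M-V/def2-TZVP: a shift of -4.1 kcal/mol. In this class, with 76 steps counted, the shift has its median at -3.7 kcal/mol; -4.7 kcal/mol to -2.7 kcal/mol holds eight of ten; this step is among those counted and lies inside that span. With a further step of this class in hand, its reaction energy at M06-2X/def2-TZVP less 3.7 kcal/mol stands for the one at ωB97M-V/def2-TZVP; 1.0 kcal/mol is the margin, that span's farthest reach from its median; it is the shift's spread that the margin measures: how near either level comes to the true value is another matter. This step by the rule: -38.9 kcal/mol less 3.7 kcal/mol comes to -42.6 kcal/mol; the calculation at ωB97M-V/def2-TZVP has -43.0 kcal/mol, a gap of 0.4 kcal/mol, inside the margin.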